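Before any number, what do the drawings settle? In `[CH2:3]=[CH:1][O:4][CH2:8]/[CH:6]=[CH:2]\c1cccc(C#N)c1` and in `[CH2:3]=[CH:1][O:4][CH2:8]/[CH:6]=[CH:2]\CC#N` the reacting atoms are C1, C3, O4, C8, C6 and C2, and they close a ring of six atoms in a chair transition state. C2 carries the one group that varies: a 3-cyanophenyl ring in one member, a cyanomethyl group in the other. The varied group therefore sits directly on a reacting atom. C3-C2 forms at that atom. O4-C8 breaks at C8, and C6 stands between C8 and C2.

What should such a change do to the barrier? The forecaster expected the cyanomethyl member to have the lower barrier. It reasoned that the aryl ring would give up its conjugation with the double bond as C2 turned toward tetrahedral. It also expected a penalty from the size of the ring in an axial position of the chair. The forecaster reasoned that the cyanomethyl group would have no conjugation to lose and that its axial place would be cheap. From these two costs it guessed a size for the gap.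

What follows is electronic energy at ωB97M-V/def2-TZVP on geometries from B3LYP-D3(BJ)/def2-SVP in the gas phase wherever nothing else is named, with each barrier counted from the reactant at its lowest located minimum. On the ordering of the two members, the blind forecast that the cyanomethyl member would have the lower barrier holds: the barrier in electronic energy above the reactant at its lowest located minimum at ωB97M-V/def2-TZVP//B3LYP-D3(BJ)/def2-SVP in the gas phase for the 3-cyanophenyl member, 36.3 kcal/mol, is higher than that for the cyanomethyl member, 33.3 kcal/mol. For the size of the gap, the blind forecast of 2.0 kcal/mol for the gap by which the cyanomethyl member would lie below the other, both barriers taken in electronic energy above the reactant at its lowest located minimum at ωB97M-V/def2-TZVP//B3LYP-D3(BJ)/def2-SVP in the gas phase, came out 1.0 kcal/mol too small, which counts as a hit. From one member to the other, the barrier in electronic energy above the reactant at its lowest located minimum at ωB97M-V/def2-TZVP//B3LYP-D3(BJ)/def2-SVP in the gas phase of the 3-cyanophenyl member lies 3.0 kcal/mol above that of the cyanomethyl member.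

What must be known next is how each transition state is built. Bond orders are Wiberg bond orders in the IAO basis, at B3LYP-D3(BJ)/def2-SVP. The bond to examine at the varied atom is C3-C2, which forms there. In the calculation, the two members are about the same in the mean share of their change in bond order that the two forming and breaking bonds have made and the share of its change in bond order that C3-C2 has made, all at the transition state. What of the bond that breaks at the other end of the ring? O4-C8 stands at 59% of its change in bond order at the transition state of the 3-cyanophenyl member, and O4-C8 stands at 54% of its change in bond order at the transition state of the cyanomethyl member. How do the two bonds stand against each other inside each member? At the transition state of the 3-cyanophenyl member, C3-C2 is less advanced than O4-C8, and O4-C8 is further along than C3-C2 at the transition state of the cyanomethyl member. Where on the path do these saddle points lie? The transition state is central in both members. How evenly do the bonds change? The synchronicity at the transition state of the cyanomethyl member, 0.74, is larger than that at the transition state of the 3-cyanophenyl member, 0.67.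

Where does the step end? The reaction energy in electronic energy between the separate, relaxed molecules of the two sides at ωB97M-V/def2-TZVP//B3LYP-D3(BJ)/def2-SVP in the gas phase for the 3-cyanophenyl member, -15.7 kcal/mol, is higher than that for the cyanomethyl member, -19.7 kcal/mol.

One question remains: how far do the two barriers hang on the level of theory? The barrier in electronic energy above the reactant at its lowest located minimum at B3LYP-D3(BJ)/def2-SVP in the gas phase for the 3-cyanophenyl member, 30.9 kcal/mol, is higher than that for the cyanomethyl member, 27.8 kcal/mol.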